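Take the structures as drawn: `CC(=O)c1c(C)cc2cccc(OCc3cccc(Cl)c3)c2[c:8]1[O-:4].CNC(=O)[CH2:1][Cl:5]>>CNC(=O)[CH2:1][O:4][c:8]1c(C(C)=O)c(C)cc2cccc(OCc3cccc(Cl)c3)c21.[Cl-:5]`. The drawing shows an SN2 attack on an alkyl halide by an aryloxide. The forecaster thought that O4 would attack C1 in one step, and that Cl5 would leave from that same carbon.

What has to be known about the attacking partner? The forecaster judged the oxide of the substrate a weak nucleophile. It reasoned that the charge would spread into the naphthalene ring and the acetyl group. It expected the ortho acetyl group and the peri benzyloxy group to hinder the approach and raise the barrier a little.

And the chloroacetamide? The forecaster argued that the amide carbonyl next to C1 would activate the electrophile. It thought that the amide hydrogen could also bind the oxide or the departing chloride.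

What follows for the height of the barrier? In the forecaster's view an anion and a polar molecule would attract strongly. It reasoned that the saddle point should lie close to the isolated molecules in electronic energy. It expected two species becoming one to add a free-energy cost, and it concluded that the barrier would be positive.

What about the bonds at the saddle point? The forecaster reasoned that the reaction should be only mildly exothermic, and that the transition state would be fairly central. From that picture the forecaster inferred a length for each of the two bonds.

Each of these claims needs a number. Behind the energies and structures stands a neural network potential named OrbMol v2. Gas-phase free energy (low modes treated after Grimme, at 298 K and 1 atm) is meant, counted from the separated molecules, save where noted.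

How large is the barrier? The calculation arrives at a 19.5 kcal/mol barrier. The blind guess of 11.0 kcal/mol for the barrier lies 8.5 kcal/mol under the calculated value. The path was followed from one starting conformer.

How do the two sides of the step compare? This step carries a 12.7 kcal/mol reaction energy, between the separated, relaxed molecules of both sides. Counted that way and at this level, the step is uphill, so the guess of a mildly exothermic reaction does not hold.

Geometry comes next, and the angle at C1 is the plainest thing to ask about. The computed structure shows O4-C1-Cl5 at 171° at the transition state.

How far has each bond changed? Bond orders (Wiberg) and charges stem from GFN2-xTB. The computed values are O4-C1 with a bond order of 0.41 in the transition state and C1-Cl5 with a bond order of 0.39. One more bond belongs to the question, the one joining the ring to the oxygen, and here the calculation yields C8-O4 with a bond order of 1.26.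

Distances remain to be asked about. For the breaking bond, the comparison opens with a C1-Cl5 length of 1.78 Å in the path's first minimum. Beside that stands C1-Cl5 measuring 2.35 Å at the transition state. The guess of 2.20 Å for C1-Cl5 is 0.15 Å shorter than the calculated value.

The forming bond needs its own pair of pictures: O4-C1 measuring 1.44 Å at the path's product end, and O4-C1 measuring 1.93 Å at the saddle point. The guess of 1.98 Å for O4-C1 is 0.05 Å longer than the calculated value. The potential was fitted to ωB97M-V with def2-TZVPD. In a polar solvent, which stabilises the halide ion, such an alkylation as a rule runs downhill; the uphill reaction energy holds for the gas phase.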